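`F[C:7]([CH:5]=[CH2:4])=[CH2:1].N#C/[CH:2]=[CH:6]/C#N`

Six carbon atoms make up the ring of reacting atoms at the saddle point: C1, C7, C5 and C4 come from the diene `C=CC(=C)F`, C2 and C6 from the alkene `N#C/C=C/C#N`. With labels the whole step is `F[C:7]([CH:5]=[CH2:4])=[CH2:1].N#C/[CH:2]=[CH:6]/C#N>>N#C[C@@H:2]1[CH2:4][CH:5]=[C:7](F)[CH2:1][C@H:6]1C#N`.

Which bonds have to change? The two methylene ends of the diene meet the two alkene carbons. C4-C2 forms and C1-C6 forms. Inside the diene, C4-C5 drops to a single bond and C7-C1 drops to a single bond, while C5-C7 rises to a double bond. In the alkene, C2-C6 drops to a single bond. The fluorine stays on C7 and each cyano group stays on its carbon, one on C2 and one on C6. The product `N#C[C@@H]1CC=C(F)C[C@H]1C#N` is a cyclohexene.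

Where do the geometries come from? The saddle point and the minima on both sides of it were optimised at B3LYP-D3(BJ)/def2-SVP in the gas phase. The other two levels are single points on these structures.

How are the energies counted? Throughout, barriers are counted from the separated molecules; unless something else is named they are given in electronic energy, in the gas phase, at B3LYP-D3(BJ)/def2-SVP.

How high is the saddle point at the level of its own geometry? The optimisation leads to a barrier of 12.6 kcal/mol in electronic energy above the separated molecules at B3LYP-D3(BJ)/def2-SVP in the gas phase.

What does the same hybrid give with the other basis set and no dispersion term in its name? The single points yield a barrier of 21.3 kcal/mol in electronic energy above the separated molecules at B3LYP/6-31G(d)//B3LYP-D3(BJ)/def2-SVP in the gas phase.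

And the third level? Here the calculation finds a barrier of 12.1 kcal/mol in electronic energy above the separated molecules at PBE0-D3(BJ)/def2-TZVP//B3LYP-D3(BJ)/def2-SVP in the gas phase.

What is released once the ring is closed? At the geometry's own level the step has a -44.6 kcal/mol reaction energy in electronic energy between the separate, relaxed molecules of the two sides at B3LYP-D3(BJ)/def2-SVP in the gas phase. The second level assigns it a -35.7 kcal/mol reaction energy in electronic energy between the separate, relaxed molecules of the two sides at B3LYP/6-31G(d)//B3LYP-D3(BJ)/def2-SVP in the gas phase. The third level comes to a -50.1 kcal/mol reaction energy in electronic energy between the separate, relaxed molecules of the two sides at PBE0-D3(BJ)/def2-TZVP//B3LYP-D3(BJ)/def2-SVP in the gas phase.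

How far does each barrier stand from the one at the geometry's own level? For the second level, set against B3LYP-D3(BJ)/def2-SVP, B3LYP/6-31G(d)//B3LYP-D3(BJ)/def2-SVP raises the barrier, counted from the separated molecules, by 8.6 kcal/mol, both in electronic energy in the gas phase.

For the third level, set against B3LYP-D3(BJ)/def2-SVP, PBE0-D3(BJ)/def2-TZVP//B3LYP-D3(BJ)/def2-SVP moves the barrier, counted from the separated molecules, by 0.5 kcal/mol, which counts as about the same, both in electronic energy in the gas phase.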